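`CC[N+:6](=[CH2:8])[O-:5].FC(F)(F)[C:3]1=[CH:7]CCC1`

Five atoms make up the ring in which the bonds change: C8, N6, O5, C7 and C3. Trust none of that until it has been read off the drawing: `CC[N+:6](=[CH2:8])[O-:5].FC(F)(F)[C:3]1=[CH:7]CCC1>>CC[N:6]1[CH2:8][C@:3]2(C(F)(F)F)CCC[C@@H:7]2[O:5]1`. As drawn, from left to right, this step is a 1,3-dipolar cycloaddition of a nitrone to an alkene. The group on the reacting carbon of the ring sits under the dipole's middle atom, and the ring that holds the reacting double bond points away from that atom.

Now go through the structures atom by atom. On the left, N6 carries a formal positive charge and O5 a formal negative charge, and N6 also bears an ethyl group and a double bond to the methylene end C8. The other partner is a carbon ring of five atoms with one double bond. That double bond is C3-C7. C3 bears the trifluoromethyl group, and C7 bears a hydrogen.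

Two bonds form, C8-C3 and O5-C7. C8-N6 drops to a single bond, and C3-C7 drops to a single bond. On the right, N6 stands in a new ring with O5, C7, C3 and C8, fused at C3-C7 to the old carbon ring, and the formal charges are gone. C3 ends up with four carbon neighbours.

The drawing ends at the connectivity; lengths and heights have to come from the calculation. For the heights, energies are given in electronic energy at B3LYP-D3(BJ)/def2-SVP in the gas phase and a barrier is counted from the complex of the two partners, unless something else is named. For the bonds, by bond order is meant the Wiberg bond order in the IAO basis.

Take C8-C3 and O5-C7 on the climb: how long are they, what orders do they carry, and how high does the energy stand? The calculation finds that at 49% of the stretch of the path in which the bonds change, the electronic energy at B3LYP-D3(BJ)/def2-SVP in the gas phase is 10.8 kcal/mol above the complex of the two partners, with C8-C3 at 2.26 Å (bond order 0.31), O5-C7 at 2.10 Å (0.32).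

Where, then, does the transition state lie? The transition state lies at 53% of the stretch of the path in which the bonds change. And how high does it stand? The calculation gives a barrier of 11.1 kcal/mol at B3LYP-D3(BJ)/def2-SVP in the gas phase, in electronic energy, above the complex of the two partners. Beside it stands a barrier of 14.3 kcal/mol at ωB97M-V/def2-TZVP//B3LYP-D3(BJ)/def2-SVP in the gas phase, in electronic energy, above the complex of the two partners.

How far have the bond changes come there? Judged by how far the bond changes have come at the transition state, 38% on average (under 40% early, over 60% late), the transition state is early; the per cent of the stretch says where it lies on the way, which is another measure. Which has come further at the transition state, O5-C7 or C8-C3? At the transition state, O5-C7 and C8-C3 are about equally far along. Does that go for the whole path, or do C8-C3 and O5-C7 change one after the other? Along the path C8-C3 and O5-C7 change together. And where exactly does each of the two pass its midpoint? C8-C3 is half changed at 61% of the stretch of the path in which the bonds change, and O5-C7 is half changed at 61% of that stretch.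

Past the saddle, how long are C8-C3 and O5-C7 at the next point worth checking, and what energy stands there? At 73% of the stretch of the path in which the bonds change, the electronic energy at B3LYP-D3(BJ)/def2-SVP in the gas phase is 4.5 kcal/mol above the complex of the two partners, with C8-C3 at 1.94 Å (bond order 0.67), O5-C7 at 1.85 Å (0.63). The point at 73% of that stretch is not the path's end: its energy stands 30.0 kcal/mol above the minimum at the product end of the path. The whole step carries a -25.5 kcal/mol reaction energy at B3LYP-D3(BJ)/def2-SVP in the gas phase, in electronic energy, between the minima at the two ends of the path.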